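`CC(C)/[CH:5]=[S+:8]/[O-:6].C/[CH:3]=[CH:9]/OC(F)(F)F>>CC(C)[C@@H:5]1[S:8][O:6][C@@H:3](C)[C@@H:9]1OC(F)(F)F`

`CC(C)/[CH:5]=[S+:8]/[O-:6].C/[CH:3]=[CH:9]/C(F)(F)F>>CC(C)[C@H:5]1[S:8][O:6][C@H:3](C)[C@H:9]1C(F)(F)F`

The pair shown is made of two reactions of a single class: from left to right as drawn, a 1,3-dipolar cycloaddition of a sulfine (a thiocarbonyl oxide) to an alkene each time.

Both reactions have the same sulfine on the left-hand side: an isopropyl group stands on C5, C5-S8 is drawn as a double bond, and O6 is attached to S8, with a formal positive charge on S8 and a formal negative charge on O6. Beside it stands an alkene with a double bond between C9 and C3, a methyl group on C3 and the varied group on C9. The right-hand side of each reaction is one neutral molecule containing a five-membered ring, in which C5 is joined to S8, S8 to O6, O6 to C3, C3 to C9, and C9 back to C5. The new bonds on the right-hand side are C5-C9 and O6-C3. C5-S8 drops to a single bond, and C9-C3 drops to a single bond; the formal charges are gone. The group that is changed sits directly on C9, an atom whose bonds change, on both sides of each reaction. In the trifluoromethoxy member it is attached through its oxygen atom, and in the trifluoromethyl member through its carbon atom. On the right-hand side, C9 is the ring carbon between C5 and C3, so the group stands next to those two atoms.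

A reaction energy is, for both members, the difference between the separate, relaxed molecules of the two sides, left-hand side subtracted from right-hand side; the level B3LYP-D3(BJ)/def2-SVP and the gas phase are common to the four reaction energies; lower means more negative or less positive, and a lower member is named only where the two differ by more than 1.0 kcal/mol; neither kind of energy has structures of its own: structures and harmonic frequencies are those of B3LYP-D3(BJ)/def2-SVP; in the free energies the temperature is 298.15 K and each molecule is an ideal gas at 1 atm; where two molecules become one, the free motion of two is traded for vibration in one, and the entropy so lost puts the reaction energy in free energy above the electronic one.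

The reaction energies in electronic energy are -46.2 kcal/mol (the trifluoromethoxy member) and -42.0 kcal/mol (the trifluoromethyl member); the trifluoromethoxy member's reaction energy is the lower of the two, by 4.2 kcal/mol.

The trifluoromethoxy member's reaction energy in free energy amounts to -26.6 kcal/mol, the trifluoromethyl member's to -22.4 kcal/mol; the two differ by 4.2 kcal/mol, with the trifluoromethoxy member the lower.

Run the trifluoromethyl member's reaction forwards and the trifluoromethoxy member's backwards, on paper: the energy of that exchange is the trifluoromethyl member's reaction energy less the trifluoromethoxy member's.

The step from electronic energy to free energy changes the reaction energy of the trifluoromethoxy member by +19.6 kcal/mol and that of the trifluoromethyl member by +19.6 kcal/mol: the difference stays at +4.2 kcal/mol, the same to the tenth.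

From 376 reactions of this class 480 pairs were formed and counted: one reaction energy shifts by 18.6 kcal/mol and a pair's difference by 0.5 kcal/mol (median sizes); in eight pairs out of ten the difference changes by 1.0 kcal/mol at most; of 374 pairs with a lower member in electronic energy, that member is still the lower in free energy in 337, the other one in none, and the call is too close in 37; this pair was itself counted.

If the pair is a new one of this class, no correction is applied: the difference in electronic energy is taken over in free energy, and eight times out of ten that misses by 1.0 kcal/mol or less; the lower member stays the lower in 337 of 374 pairs that can be ranked; the 0.5 kcal/mol of a difference compares with 18.6 kcal/mol for a reaction energy on its own: at least double; the accuracy of the harmonic treatment is not what these counts test.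

In this pair the difference is the same to the tenth at both settings, within the rule's 1.0 kcal/mol; in electronic energy as in free energy, the lower reaction energy belongs to the trifluoromethoxy member.

How often such an estimate holds was counted on some computed cases of the class; for further cases it may hold less often.

Oxidised sulfur needs a larger basis than def2-SVP. With the geometries unchanged, a better level, ωB97M-V/def2-TZVP, gives electronic reaction energies of -37.0 kcal/mol for the trifluoromethoxy member and -32.3 kcal/mol for the trifluoromethyl member.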